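`Fc1ccc([C:2]#[N+:5][CH2-:8])cc1.CC[C:3]#[CH:7]`

Student: What happens along the path when this ylide meets the alkyne, and where is the top of the climb?

Tutor: Let us go slowly and start from what must change. Two bonds have to be made, C2-C7 and C8-C3, and the drawing has none to break. Here is the reaction as drawn: `Fc1ccc([C:2]#[N+:5][CH2-:8])cc1.CC[C:3]#[CH:7]>>CC[C:3]1=[CH:7][C:2](c2ccc(F)cc2)=[N:5][CH2:8]1`.

As drawn, from left to right, this step is a 1,3-dipolar cycloaddition of a nitrile ylide to an alkyne.

Read the left side atom by atom. In the ylide, C2 carries the fluorinated benzene ring and is triple-bonded to N5, which has a formal positive charge. N5 is joined to C8, a methylene end with a formal negative charge. In the alkyne, C3 carries the ethyl group and is triple-bonded to C7, the terminal carbon with its one hydrogen.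

Now the right side. The product holds a five-membered ring. Around it, C2 is bonded to C7 and N5, C8 is bonded to N5 and C3, C2-N5 is a double bond where the ylide had a triple bond, and C7-C3 is a double bond where the alkyne had a triple bond. For C8-N5, the drawing shows a single bond on both sides. The ethyl group stays on C3, and the fluorinated ring stays on C2.

That gives the atoms to watch on the way from left to right: C2, C7, C8 and C3. Unless something else is named, barriers are counted from the complex of the two partners and given in electronic energy, in the gas phase, at B3LYP-D3(BJ)/def2-SVP. By bond order is meant the Wiberg bond order in the IAO basis, by charge the IAO charge.

Look at the distances C2-C7 and C8-C3 on the climb. 25% into the stretch of the path in which the bonds change, the electronic energy at B3LYP-D3(BJ)/def2-SVP in the gas phase stands at 11.0 kcal/mol above the complex of the two partners; C2-C7 is 2.49 Å long (bond order 0.18), C8-C3 is 2.54 Å long (0.17).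

Where on the path does the transition state lie? The transition state comes at 28% of the stretch of the path in which the bonds change.

How high is that point? The climb to it comes out as an 11.2 kcal/mol barrier at B3LYP-D3(BJ)/def2-SVP in the gas phase, in electronic energy, above the complex of the two partners. Beside it stands a 13.1 kcal/mol barrier at ωB97M-V/def2-TZVP//B3LYP-D3(BJ)/def2-SVP in the gas phase, in electronic energy, above the complex of the two partners.

How far have the bond changes come at the transition state? Judged by how far the bond changes have come at the transition state, 19% on average (under 40% early, over 60% late), the transition state is early; the per cent of the stretch says where it lies on the way, which is another measure. The path has a single stage.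

C7 and C3 are the two ends of the alkyne, and C2 and C8 are the two ends of the ylide. Look again at C2-C7 and C8-C3. 75% into the stretch of the path in which the bonds change, the electronic energy at B3LYP-D3(BJ)/def2-SVP in the gas phase stands at 29.8 kcal/mol below the complex of the two partners; C2-C7 is 2.00 Å long (bond order 0.80), C8-C3 is 1.76 Å long (0.87).

Mind that the point at 75% of that stretch is not the path's end: its energy stands 59.5 kcal/mol above the minimum at the product end of the path. The calculation gives a reaction energy of -89.3 kcal/mol at B3LYP-D3(BJ)/def2-SVP in the gas phase, in electronic energy, between the minima at the two ends of the path.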